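The step under examination is `[CoH:5]<-1(<-[C-:1]#[O+])(<-[CH:3](CC(C)(CN[C@@H]2C[C@H](N)[C@@]3(CCC=CCO3)[C@H](O)[C@H]2O)C)=[CH2:6]1)(<-[C-]#[O+])<-[P:4](C)(C)C>>[Co:5](<-[P:4](C)(C)C)(<-[C-]#[O+])(<-[C-:1]#[O+])[C@H:3]([CH3:6])CC(C)(CN[C@H]1[C@H](O)[C@H]([C@@]2([C@H](C1)N)CCC=CCO2)O)C`. C6-H5 forms while Co5-H5 and Co5-C6 turn into an agostic contact. What happens here is a hydride shift from cobalt to the end carbon of a bound alkene. In the starting complex Co5 holds trimethylphosphine and two carbon monoxide ligands, alongside the hydride H5 and the alkene C3-C6. The chain on C3 carries a quaternary carbon and ends in a secondary amine on a carbocycle that bears hydroxyl groups, a primary amine and a spiro cyclic ether. Both energies and geometries were obtained with the neural network potential OrbMol v2; OrbMol v2 approximates ωB97M-V/def2-TZVPD, and a small network trained at that level on like steps corrected geometries and energies alike. The alkene starts lined up with the bond from Co5 to H5. At the start P4 stands opposite H5 on Co5, and at the end it still stands opposite H5.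

The forecaster was given the structures, the type of step, the method and a remark on the start, and no number. The forecaster reasoned that the strongly donating phosphine P4 weakened and polarised the Co5-H5 bond, and that the alkene needed little reorganisation, which made migration of H5 to C6 easy. It judged cobalt-hydrogen bonds of this kind weak and expected the two carbon monoxide ligands to keep the metal electron-poor enough to hold the alkene tightly. The forecaster then saw a cost in placing cobalt on the substituted carbon C3, where the branched chain with its quaternary carbon crowded the phosphine and carbonyls. It also reasoned that the step opened a vacant site and left an electron-short alkyl, rescued only partly by a side-on contact from a carbon-hydrogen bond of the new methyl group, which it expected to persist at the end. It predicted a modest barrier and leaned slightly downhill, weighing the new carbon-hydrogen bond and sigma link to C3 against the lost pi bond, the lost hydride and a weak secondary alkyl bond to cobalt. It pictured the saddle point as an agostic structure, with H5 still near cobalt, Co5-H5 only modestly stretched, and the new bond to C6 still long though the transfer was well advanced.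

What does the calculation give for the barrier? Numbers mean gas-phase electronic energy, measured from the first minimum. The step requires a climb of 3.2 kcal/mol to the saddle point. The barrier comes from one initial conformer. The forecast of 7.0 kcal/mol for the barrier was 3.8 kcal/mol too high. The end lies 1.0 kcal/mol above the start, and the guess for end minus start, -1.5 kcal/mol, proved 2.5 kcal/mol too low. The product form faces a return barrier of 2.2 kcal/mol, and in one direction, forward or back, the barrier is near the error of the method.

The lengths trace the transfer of the hydrogen. C6-H5 is 1.60 Å at the saddle point and 1.23 Å in the product form, and on C6-H5 in the transition structure the forecaster named 1.62 Å, which is 0.02 Å too long. Co5-H5 passes from 1.47 Å through 1.49 Å in the transition state to 1.63 Å, and the guess of 1.53 Å for Co5-H5 in the transition structure ended up 0.04 Å too long. Co5-C6 is 2.21 Å in the reactant form, 2.13 Å in the transition structure and 2.13 Å in the product form. The alkene carbons follow the same course: C3-C6 goes from 1.36 Å in the reactant form to 1.40 Å at the saddle and to 1.47 Å in the product form, and Co5-C3 passes from 2.09 Å in the transition structure to 1.99 Å in the product form. Next come the bonds from the metal to its other partners. At the transition state Co5-P4 stands at 2.18 Å; it is 2.21 Å in the reactant form and 2.14 Å in the product form. Co5-C1 is 1.76 Å in the reactant form, 1.78 Å in the transition state and 1.81 Å in the product form. At the end H5 and C6 are held by Co5 in an agostic contact, which the drawing omits.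

A full answer adds the following. The complex was treated as a singlet at all three points. Zero-point energy is not part of the electronic energies, while a hydrogen moves in this step. The other steps of the cycle were not computed. One arrangement of the ligands was computed, and no other reactive group of the molecule was tried. The calculation did not choose which carbon ends on cobalt; the drawing set it.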